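An aryl ring sits directly on one reacting carbon and a fluorine on another in `O=[C:7]=[CH:9]F.FC(F)(F)c1ccc([CH:1]=[O:6])cc1>>O=[C:7]1[C@@H:9](F)[C@@H:1](c2ccc(C(F)(F)F)cc2)[O:6]1`. The ketene `O=[C:7]=[CH:9]F` has C7 double-bonded both to its own oxygen and to C9, so C7 has those two neighbours alone. C9 carries the fluorine and one hydrogen. The aldehyde `FC(F)(F)c1ccc([CH:1]=[O:6])cc1` has C1 double-bonded to O6, and C1 carries one hydrogen and the benzene ring. The trifluoromethyl group stands para to C1 on that ring and is joined to none of the reacting atoms. O6 has C1 as its one neighbour. Each partner thus offers a double bond between two atoms: C9-C7 in the ketene and C1-O6 in the aldehyde. No atom in either partner carries a formal charge.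

In the product `O=[C:7]1[C@@H:9](F)[C@@H:1](c2ccc(C(F)(F)F)cc2)[O:6]1`, C9 is joined to C1 and C7 is joined to O6. Two bonds form between the partners, then, one between carbons and one between carbon and oxygen. Drawn as a whole, the product is a four-membered lactone. Its ring holds both carbons of the ketene and the carbon and oxygen of the aldehyde group. The ketene's oxygen stays on C7 and becomes the ring carbonyl oxygen, so C7 ends up bonded to two oxygens and to C9. The fluorine stays on C9, next to that carbonyl, and the aryl group stays on C1, next to O6. C9 and C1 each carry four different groups in the product, and the structure as drawn is one stereoisomer. No hydrogen moves from one atom to another, and nothing leaves: the product holds every atom of both partners.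

How high is the barrier to this addition? Energies are electronic, at B3LYP-D3(BJ)/def2-SVP; the barrier is counted from the complex of the two partners; each number in a solvent rests on single points at the gas-phase geometries and is set against the gas phase; 0.5 kcal/mol or less counts as about the same. The calculation gives this addition a barrier of 14.7 kcal/mol in the gas phase. With the conductor-like model, acetonitrile lowers the barrier by 1.7 kcal/mol; toluene lowers it by 0.8 kcal/mol. With SMD, acetonitrile lowers the barrier by 2.4 kcal/mol; toluene lowers it by 1.2 kcal/mol. The two continuum models part most for acetonitrile: SMD gives a barrier 0.7 kcal/mol lower than the conductor-like model. By charge is meant the IAO charge. The labelled atoms are C1 and O6 of the aldehyde group and C7 and C9 of the ketene, and at them C9-C1 forms, C7-O6 forms, C9-C7 drops to a single bond and C1-O6 drops to a single bond. The labelled atoms bear about as much charge, whatever its sign, at the transition state as at the reactant end of the path. Of every 100 steps computed alike whose labelled atoms bear about as much charge, signs aside, at the transition state, acetonitrile in the conductor-like model lowers the barrier in 47, leaves it about the same in 35 and raises it in 18: this step is one of the 47 with the lower barrier; in SMD acetonitrile lowers this step's barrier.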